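The forecaster thought at once of a carbene insertion into a carbon-hydrogen bond, run in reverse. The structures allow that reading. In the reactant `C1[C@H]2C[C@@H:8]1[CH2:9][O:3]2`, C9 is a ring carbon bonded to O3, to the bridgehead C8 and to H9, inside a bicyclic framework in which a five-membered cyclic ether shares atoms with a four-membered carbocycle. In the product `C1C([O+:3]=[CH-:9])C[CH2:8]1`, C9 is bonded only to O3 and one remaining hydrogen, and the four-membered carbocycle is still intact. Three bonds are therefore at stake. C8-C9 breaks, C9-H9 breaks, and C8-H9 forms. The reacting atoms C8, C9 and H9 make up a ring of three atoms at the transition state.

The forecaster reasoned that cutting a carbon-carbon single bond for the return of a divalent carbon alone should cost a great deal of energy. It reasoned that lone-pair donation from O3 to C9 would reduce that cost, and that the opening of the bridged cage would reduce it further. The forecaster assumed that the reverse insertion should meet almost no barrier of its own, so the forward barrier was expected to lie only slightly above the reaction energy. The forecaster concluded that a step costing so much energy should have a late transition state. The forecaster pictured C8-C9 as largely severed at that point. H9 was expected to be caught in transit between the two carbons, with C9-H9 clearly stretched.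

The geometry comes next. The calculation starts from C8-C9 at 1.53 Å at the reactant end of the path and C9-H9 at 1.10 Å. At the saddle point it gives lengths of 1.32 Å for C8-H9 and 1.30 Å for C9-H9 and 2.24 Å for C8-C9 at the transition state. For the position of the migrating hydrogen between its two carbon partners, C8-H9 at the transition state, 1.32 Å, and C9-H9, 1.30 Å, are about the same.

How far the bonds have changed is a question for bond orders. Here bond orders are Wiberg bond orders in the IAO basis and charges are IAO charges, at B3LYP-D3(BJ)/def2-SVP. The calculation gives a bond order of 0.46 for C8-C9 at the transition state and a bond order of 0.49 for C9-H9, and the bond order of C9-H9 at the transition state, 0.49, and that of C8-C9, 0.46, are about the same. The new bond to hydrogen shows a bond order of 0.44 for C8-H9 at the transition state, and the bond from oxygen to the emerging divalent carbon shows a bond order of 1.13 for O3-C9. As a summary of progress, on average the three forming and breaking bonds stand at 49% of their change in bond order. According to the calculation, the path has a single stage.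

The charges show how the electron density is distributed over the three-atom ring. For the carbon that ends up divalent, the calculation gives a charge of -0.04 e on C9 at the reactant end of the path and then a charge of -0.17 e on C9 at the transition state. The migrating hydrogen carries a charge of 0.17 e on H9, and the bridgehead carbon carries a charge of -0.16 e on C8.

The energies remain, and their convention is this: barriers are counted from the minimum at the reactant end of the path; unless something else is named they are given in electronic energy, in the gas phase, at ωB97M-V/def2-TZVP//B3LYP-D3(BJ)/def2-SVP. For the two ends of the path the calculation gives a reaction energy of 55.2 kcal/mol in electronic energy between the minima at the two ends of the path at ωB97M-V/def2-TZVP//B3LYP-D3(BJ)/def2-SVP in the gas phase. For the climb to the saddle point it gives a barrier of 91.3 kcal/mol in electronic energy above the minimum at the reactant end of the path at ωB97M-V/def2-TZVP//B3LYP-D3(BJ)/def2-SVP in the gas phase. At this level the barrier lies further above the reaction energy than the forecaster expected, so the reverse insertion meets a higher barrier than was assumed.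

The guesses can now be taken one at a time. On the breaking bond to hydrogen: the blind forecast of 1.32 Å for C9-H9 at the transition state came out 0.02 Å too long, which counts as a hit. On the breaking carbon-carbon bond: the forecast of 2.20 Å for C8-C9 came out 0.04 Å too short, which counts as a hit. On the place of the saddle point along the path: the blind forecast that the transition state would be late does not hold: the saddle point is central. On the height of the climb: the blind forecast of 64.0 kcal/mol for the barrier in electronic energy above the minimum at the reactant end of the path at ωB97M-V/def2-TZVP//B3LYP-D3(BJ)/def2-SVP in the gas phase came out 27.3 kcal/mol too low.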